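What can be read off the drawings before any energy is asked for? In `CC[c:3]1[cH:6][cH:7][cH:2]o1` the five-membered ring holds one oxygen, and that oxygen is flanked by C3, which bears an ethyl group, and by C2, which bears only hydrogen. In `C/[CH:8]=[CH:4]/C=O` the double bond C4-C8 has the aldehyde group on C4 and a methyl group on C8. In the product `CC[C@:3]12[CH:6]=[CH:7][C@H:2](O1)[C@@H:8](C)[C@@H:4]2C=O` C3-C4 forms and C2-C8 forms, C4-C8 drops to a single bond, and C6-C7 rises to a double bond. At the saddle point the reacting atoms make a ring of six; the arrangement is exo, with the aldehyde partner s-cis.

How high should the climb be? The forecaster reasoned that the furan ring must surrender its cyclic stabilisation as C2 and C3 rehybridise. It thought that the methyl group on the attacked carbon would slow the addition. The forecaster concluded that the new sigma bonds should outweigh these costs only mildly, so that the reaction would release some energy.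

A number means nothing until its convention is fixed: barriers are counted from the separated molecules; unless something else is named they are given in electronic energy, in the gas phase, at ωB97M-V/def2-TZVP//B3LYP-D3(BJ)/def2-SVP. With that settled, the saddle point stands for a 20.2 kcal/mol barrier in electronic energy above the separated molecules at ωB97M-V/def2-TZVP//B3LYP-D3(BJ)/def2-SVP in the gas phase. On the barrier: the blind forecast of 22.0 kcal/mol for the barrier in electronic energy above the separated molecules at ωB97M-V/def2-TZVP//B3LYP-D3(BJ)/def2-SVP in the gas phase was 1.8 kcal/mol too high, which counts as a hit. The two sides of the equation are linked by a reaction energy in electronic energy between the separate, relaxed molecules of the two sides at ωB97M-V/def2-TZVP//B3LYP-D3(BJ)/def2-SVP in the gas phase that comes to -10.6 kcal/mol. The blind forecast of -8.0 kcal/mol for the reaction energy in electronic energy between the separate, relaxed molecules of the two sides at ωB97M-V/def2-TZVP//B3LYP-D3(BJ)/def2-SVP in the gas phase was 2.6 kcal/mol too high.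

Is the bare electronic energy the whole answer? Zero-point energy is the vibrational energy that a molecule keeps even in its lowest state. Including it, the calculation has a 21.9 kcal/mol barrier in electronic energy with zero-point energy above the separated molecules at ωB97M-V/def2-TZVP//B3LYP-D3(BJ)/def2-SVP in the gas phase. The next kind is enthalpy, with a 21.0 kcal/mol barrier in enthalpy above the separated molecules at ωB97M-V/def2-TZVP//B3LYP-D3(BJ)/def2-SVP in the gas phase. What does free energy do to the same saddle point? The harmonic treatment yields a 35.5 kcal/mol barrier in free energy (harmonic, 1 atm) above the separated molecules at ωB97M-V/def2-TZVP//B3LYP-D3(BJ)/def2-SVP in the gas phase. With the low modes handled after Grimme and the standard state changed, one finds a 33.8 kcal/mol barrier in free energy (low modes after Grimme, 1 M) above the separated molecules at ωB97M-V/def2-TZVP//B3LYP-D3(BJ)/def2-SVP in the gas phase.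

From where else can one count? The two partners form a complex, and from it the computed climb is a 24.1 kcal/mol barrier in electronic energy above the complex of the two partners at ωB97M-V/def2-TZVP//B3LYP-D3(BJ)/def2-SVP in the gas phase. At the level of the geometry, counted from the complex of the two partners the barrier in electronic energy at B3LYP-D3(BJ)/def2-SVP in the gas phase is 6.3 kcal/mol higher than counted from the separated molecules. The depth of the complex is no sharp number here: in a double-zeta basis close partners borrow each other's basis functions, and that lowers both the complex and the transition state by a few kcal/mol against the separated molecules.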